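What sits on the reacting atoms before anything moves? Start from the molecule as drawn, `C[C:8]1=[C:1](Cl)[CH2:2][O:9][S@:5](=O)[CH2:4]1`. Its ring has six atoms: C8, C1, C2, O9, S5 and C4. C8 carries a methyl group, C1 carries a chlorine, and a double bond joins the two. C2 is a methylene group bound to O9, and C4 is a methylene group bound to S5. S5 carries one further oxygen, outside the ring.

What must change? The reaction as drawn is `C[C:8]1=[C:1](Cl)[CH2:2][O:9][S@:5](=O)[CH2:4]1>>C[C:8]([C:1](Cl)=[CH2:2])=[CH2:4].O=[S:5]=[O:9]`, and it gives the diene `[CH2:4]=[C:8](C)[C:1](=[CH2:2])Cl` and sulfur dioxide, `O=[S:5]=[O:9]`. C4-S5 and C2-O9 break. C4-C8 and C1-C2 gain double-bond character, C8-C1 drops to a single bond, and O9-S5 rises to a double bond.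

Where, then, is the fork? The bonds are the same on both paths, and at each transition state the reacting atoms form a ring of six atoms. The paths go by two names, exo and endo. What could be said of them from the structures alone?

The forecaster pictured the two paths as differing in the orientation of the oxygen outside the ring on S5. It reasoned that the lone pairs of this oxygen could interact with the forming diene in the endo arrangement. It thought that the exo arrangement would offer only a weaker contact with the hydrogens at C2 and C4. It argued that the oxygen would also avoid eclipsing the departing carbon-sulfur fragment in the endo arrangement. It judged that the chloro and methyl groups would do little to tell the two orientations apart. The forecaster expected that the endo path would have the lower barrier and gave a figure for the gap.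

The level is ωB97M-V/def2-TZVP//B3LYP-D3(BJ)/def2-SVP in the gas phase, the energies are given in electronic energy and a barrier is counted from the reactant at its lowest located minimum, unless something else is named. On the ordering of the two barriers, the blind forecast that the endo path would have the lower barrier holds: the barrier in electronic energy above the reactant at its lowest located minimum at ωB97M-V/def2-TZVP//B3LYP-D3(BJ)/def2-SVP in the gas phase on the endo path, 25.6 kcal/mol, is lower than that on the exo path, 27.9 kcal/mol. The blind forecast of 1.5 kcal/mol for the gap by which the endo path would lie below the other, both barriers taken in electronic energy above the reactant at its lowest located minimum at ωB97M-V/def2-TZVP//B3LYP-D3(BJ)/def2-SVP in the gas phase, came out 0.8 kcal/mol too small, which counts as a hit.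

What does the fork come to? In the calculation, the barrier in electronic energy above the reactant at its lowest located minimum at ωB97M-V/def2-TZVP//B3LYP-D3(BJ)/def2-SVP in the gas phase of the endo path lies 2.3 kcal/mol below that of the exo path. The endo path is favoured over the exo path, of the paths computed.

Do the two sides of the reaction separate the paths? Both paths end in the same two molecules. The reaction energy in electronic energy between the separate, relaxed molecules of the two sides at ωB97M-V/def2-TZVP//B3LYP-D3(BJ)/def2-SVP in the gas phase on the exo path, 10.0 kcal/mol, and that on the endo path, 9.9 kcal/mol, are about the same.

What of the transition states themselves? A scale is needed for that question: the bond orders are of Wiberg's kind, in the IAO basis and the charges are IAO charges, at B3LYP-D3(BJ)/def2-SVP. How far along the path does each one stand? The transition state is central in both paths. The calculation assigns a synchronicity of 0.99 at the exo transition state and a synchronicity of 0.94 at the endo transition state. The two paths are about the same in the mean share of their change in bond order that the two breaking bonds have made, the charge on C4 and the charge on C2, all at the transition state.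

Where, then, do they differ? The next atoms to ask about are S5 and O9. The charge on S5 at the endo transition state, 1.27 e, is more positive than that at the exo transition state, 1.24 e. The charge on O9 at the endo transition state, -0.69 e, is more negative than that at the exo transition state, -0.66 e.

What of the energies at the geometry's own level? The barrier in electronic energy above the reactant at its lowest located minimum at B3LYP-D3(BJ)/def2-SVP in the gas phase on the exo path, 22.9 kcal/mol, is higher than that on the endo path, 21.7 kcal/mol.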